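The one bond that has to be made in `C[C:2](=[CH2:4])[C:9](c1ccc(Br)cc1)=[N+:3]=[N-:6]>>C[C:2]1=[C:9](c2ccc(Br)cc2)[N:3]=[N:6][CH2:4]1` is C4-N6, and no atom pair that is bonded on the left is parted on the right.

As drawn, from left to right, this step is a 1,5-electrocyclisation of a vinyldiazo compound to a 3H-pyrazole.

The reactant `[CH2:4]=[C:2](C)[C:9](=[N+:3]=[N-:6])c1ccc(Br)cc1` is a diazo compound whose diazo carbon, C9, carries a para-bromophenyl group and the alkenyl carbon C2. The diazo unit runs from C9 through N3 to the terminal nitrogen N6, with a formal positive charge on N3 and a formal negative charge on N6. C2 bears a methyl group and is double-bonded to C4, a methylene end. The product `C[C:2]1=[C:9](c2ccc(Br)cc2)[N:3]=[N:6][CH2:4]1` is a neutral five-membered ring made up of C2, C9, N3, N6 and C4, and it has no formal charges. The new bond joins the methylene carbon C4 to the terminal nitrogen N6. C4-C2 drops to a single bond. C2-C9 rises to a double bond. The carbon-nitrogen link between C9 and N3 is drawn double in the reactant and single in the product, and N3 and N6 are joined by a double bond in the ring.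

Only the level of the energy changes: the geometries are those of B3LYP-D3(BJ)/def2-SVP; the energies are electronic, in the gas phase; reaction energies are differences between the reactant and the product, each at its lowest located minimum.

This step's reaction energy is -12.9 kcal/mol at M06-2X/def2-TZVP and -16.6 kcal/mol at ωB97M-V/def2-TZVP: a shift of -3.7 kcal/mol.

For this class (97 counted steps), the same change of level shifts the reaction energy by -3.8 kcal/mol in the median, by -4.5 kcal/mol to -3.5 kcal/mol in eight of ten; this step, one of those counted, lies inside that span.

With a further step of this class in hand, the reaction energy at ωB97M-V/def2-TZVP is estimated as the one at M06-2X/def2-TZVP less 3.8 kcal/mol, allowing 0.7 kcal/mol (how far the span above reaches from its median); it is the shift's spread that the margin measures: how near either level comes to the true value is another matter.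

This step by the rule: -12.9 kcal/mol less 3.8 kcal/mol comes to -16.7 kcal/mol, where ωB97M-V/def2-TZVP gives -16.6 kcal/mol; 0.1 kcal/mol apart, inside the margin.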